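`COC(=O)O[C@H:8]1[CH:3]=[CH:2][CH:7]=[CH:5]1`

The question is which bonds change in this reaction of a substituted cyclopentadiene, between which named atoms, and what each reacting atom bears on either side. The ring of the reactant has five carbon atoms. C8 is its one saturated member: it bears H8 and a methyl carbonate group, attached through a single-bonded oxygen. C3 and C5 are the ring neighbours of C8, and each bears one hydrogen and belongs to a ring double bond. The reaction as drawn is `COC(=O)O[C@H:8]1[CH:3]=[CH:2][CH:7]=[CH:5]1>>COC(=O)O[C:8]1=[CH:3][CH:2]=[CH:7][CH2:5]1`. As drawn, from left to right, this step is a [1,5]-sigmatropic hydrogen shift.

In the reactant, C3-C2 and C7-C5 are the two ring double bonds, with C2-C7 as the single bond between them. C8 is attached to C3 and to C5 by single bonds. H8 stands on C8 on the left and on C5 on the right, and these two atoms are directly bonded in the ring. H8-C8 breaks. H8-C5 forms. C8-C3 rises to a double bond. C2-C7 rises to a double bond. C3-C2 drops to a single bond. C7-C5 drops to a single bond. The methyl carbonate group takes no part in the drawn changes and stays on C8, and C3, C2 and C7 each keep their one hydrogen. The reactant is drawn with a stereo mark at C8 that arises only from the atom labels, and neither the reactant nor the product has a stereocentre. New in the product is a methylene carbon at C5, which bears the former H8 beside its own hydrogen, while C8 now bears the methyl carbonate group as its one substituent outside the ring.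

Both barriers count from the reactant at its lowest located minimum, at B3LYP-D3(BJ)/def2-SVP in the gas phase, with geometries and harmonic frequencies of that level; in this class one molecule passes through the saddle point. The energy that vibrations keep at absolute zero, the zero-point energy, differs between starting point and saddle point: that difference is added. The barrier goes from 25.8 kcal/mol in electronic energy to 23.3 kcal/mol with zero-point energy: by -2.5 kcal/mol. 610 reactions counted for the class: a median correction of -3.0 kcal/mol, four in five between -3.5 kcal/mol and -2.4 kcal/mol. Taking 3.0 kcal/mol off the electronic barrier of each of these reactions gave the one with zero-point energy to within 0.6 kcal/mol in at least four cases in five: the margin to keep. 25.8 kcal/mol less 3.0 kcal/mol leaves 22.8 kcal/mol; computed: 23.3 kcal/mol; the gap, 0.5 kcal/mol, lies inside the margin.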